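`[Cl:8][C:5][Cl:7].FC(F)C[C:2]#[CH:9]`

Two chlorine atoms, Cl7 and Cl8, sit on C5 of one reactant; in the other, C9 is the terminal alkyne carbon and bears one hydrogen, while C2 bears a methylene group, itself joined to a difluoromethyl end: `[Cl:8][C:5][Cl:7].FC(F)C[C:2]#[CH:9]>>FC(F)C[C:2]1=[CH:9][C@:5]1([Cl:8])[Cl:7]`. As drawn, from left to right, this step is an addition of a singlet carbene to an alkyne (a cyclopropene forms). On the left stand two separate molecules, dichlorocarbene and the terminal alkyne with its fluorinated side chain. On the right stands one molecule with a three-membered ring. The new bonds are C5-C9 and C5-C2, and both end on the carbene carbon, which has two neighbours on the left and four on the right. No bond breaks as drawn. C9-C2 is a triple bond on the left and a double bond on the right. On the product side, C5 is the ring carbon with two chlorine atoms, C2 the ring carbon with the side chain, and C9 the ring carbon with hydrogen. A reaction energy is the difference between the separate, relaxed molecules of the two sides; one set of geometries, optimised at B3LYP-D3(BJ)/def2-SVP, serves both levels; electronic energies in the gas phase are used throughout. For this step the calculation gives a reaction energy of -69.0 kcal/mol at M06-2X/def2-TZVP and of -66.3 kcal/mol at ωB97M-V/def2-TZVP: a shift of +2.7 kcal/mol. Among the 239 steps counted for this class, the shift has a median of +2.7 kcal/mol, eight of ten from +1.9 kcal/mol to +3.4 kcal/mol; this step is among those counted and lies inside that span. For a further step of this class, the estimate of the reaction energy at ωB97M-V/def2-TZVP is the value at M06-2X/def2-TZVP plus 2.7 kcal/mol, allowing 0.8 kcal/mol, as far as that span reaches from the median; such a margin covers the move from one level to the other and says nothing of the error left at the second. On this step -69.0 kcal/mol plus 2.7 kcal/mol gives -66.3 kcal/mol, which is the value computed at ωB97M-V/def2-TZVP to the tenth.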